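`O=[c:1]1[o:5][c:7](-c2ccco2)[n:6][s:8]1>>O=[C:1]=[O:5].c1coc([C:7]#[N+:6][S-:8])c1`

`O=[c:1]1[o:5][c:7](-c2ccc(Cl)cc2)[n:6][s:8]1>>O=[C:1]=[O:5].Clc1ccc([C:7]#[N+:6][S-:8])cc1`

The pair shown is made of two reactions of a single class: from left to right as drawn, a loss of carbon dioxide from a 1,3,4-oxathiazol-2-one to a nitrile sulfide each time.

What stays the same in both reactions is the work done on the ring. The left-hand side of the 2-furyl member and of the 4-chlorophenyl member is a single molecule, a five-membered ring of one sulfur, one nitrogen, one oxygen and two carbons, with a carbonyl oxygen on one of the carbons. The right-hand side of each holds two molecules, carbon dioxide and a nitrile sulfide. In the ring, C1 is the carbonyl carbon, bonded to O5 and S8, and C7 stands between O5 and N6. On the right-hand side, C7-O5 breaks and S8-C1 breaks, and the ring is open. No bond forms between atoms that were unbonded on the left-hand side. C1-O5 rises to a double bond in carbon dioxide. C7-N6 rises to a triple bond in the nitrile sulfide, where N6 bears a formal plus charge and S8 a formal minus charge. The one group that changes is the group on C7: a furan ring in the 2-furyl member, a chlorinated benzene ring in the 4-chlorophenyl member. On both sides it stands directly on C7, an atom whose bonds change. The chlorine stands para to the ring carbon bonded to C7, and the furan oxygen stands next to that ring carbon.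

Either member's reaction energy is a difference between the separate, relaxed molecules of the two sides: right-hand side less left-hand side; lower means more negative or less positive, and a lower member is named only where the two differ by more than 1.0 kcal/mol; the four numbers rest on the structures optimised at B3LYP-D3(BJ)/def2-SVP, on which the harmonic frequencies are computed at the same level; neither the level nor the medium changes: each number is a reaction energy at B3LYP-D3(BJ)/def2-SVP in the gas phase; zero-point correction means adding, for each molecule, the energy that its harmonic vibrations keep at absolute zero.

The reaction energies in electronic energy are 13.2 kcal/mol (the 2-furyl member) and 14.8 kcal/mol (the 4-chlorophenyl member); the two differ by 1.6 kcal/mol, with the 2-furyl member the lower.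

Taken in the zero-point-corrected energy, the reaction energy is 10.7 kcal/mol in the 2-furyl member's case and 12.3 kcal/mol in the 4-chlorophenyl member's; the two differ by 1.6 kcal/mol, with the 2-furyl member the lower.

The 4-chlorophenyl member's reaction energy less the 2-furyl member's equals the energy of an exchange on paper, in which the 4-chlorophenyl member's reaction runs forwards and the 2-furyl member's backwards.

From electronic energy to the zero-point-corrected energy, -2.5 kcal/mol is the shift of the 2-furyl member's reaction energy and -2.5 kcal/mol that of the 4-chlorophenyl member's; the difference is +1.6 kcal/mol both times: unchanged to the tenth.

The count for this class covers 189 pairs built from 157 reactions: signs aside, the median is 2.5 kcal/mol for a reaction energy's shift and 0.1 kcal/mol for a difference's change, and 0.1 kcal/mol bounds the change in eight pairs out of ten; a lower member is named in electronic energy in 50 pairs; in the zero-point-corrected energy that member stays lower in 48, gives way in none, and the call is too close in 2; that count includes this pair.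

For one more pair from the class, carry the difference in electronic energy over unchanged; eight times out of ten the difference in the zero-point-corrected energy lies within 0.1 kcal/mol of that; the ranking is kept in 48 of 50 ranked pairs; single reaction energies are shifted at least twice as much, 2.5 kcal/mol against 0.1 kcal/mol in the median; what is measured is the change of the kind of energy, not the error of the harmonic treatment.

In this pair the difference is the same to the tenth at both settings, within the rule's 0.1 kcal/mol; the 2-furyl member stays the lower member, in electronic energy and in the zero-point-corrected energy.

How often such an estimate holds was counted on some computed cases of the class; for further cases it may hold less often.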